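`CC(=O)OC[N+:1]([BH3-:4])=[C:2](C)C`

H4-C2 has to be made and B4-H4 has to be broken in `CC(=O)OC[N+:1]([BH3-:4])=[C:2](C)C>>CC(=O)OC[N:1]([BH2:4])[CH:2](C)C`. Plain structures for later: `[BH3-][N+](COC(C)=O)=C(C)C` on the left, `BN(COC(C)=O)C(C)C` on the right. As drawn, from left to right, this step is a hydride shift from boron to carbon in the Lewis adduct of a borane and an imine. The step starts from the Lewis adduct of the borane and the imine, and the B-N bond stays; the saddle point and the path are computed here for that adduct alone, in the gas phase.

Left side: one molecule carrying two formal charges, plus on N1 and minus on B4, neutral overall. B4 carries three hydrogens, H4 among them. N1 and C2 are joined by a double bond, and C2 has two methyl groups on it and no hydrogen. The other substituent on N1 is a methylene group whose oxygen belongs to an acetate ester; none of the ester's atoms carries a label.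

Right side: again one molecule, this time with no formal charge drawn anywhere. B4 has two hydrogens. The former H4 now sits on C2, and C2 with its two methyl groups is an isopropyl group on N1. C2-N1 drops to a single bond. B4 and C2 are both bonded to N1, so the two ends of the shift share one neighbour, N1. The atom that gives up H4 is the one drawn with the minus charge, and the atom that takes it is the carbon end of the double bond to the atom drawn with the plus charge.

A reaction energy here is the product side's energy less the reactant side's, taken between the reactant and the product, each at its lowest located minimum; the geometries, the harmonic frequencies and the energies all come from one level, B3LYP-D3(BJ)/def2-SVP in the gas phase; the class is one in which one molecule becomes another. A correction of +2.6 kcal/mol leads from this step's reaction energy of -25.2 kcal/mol in electronic energy to -22.6 kcal/mol with zero-point energy. Every vibration keeps some energy even at absolute zero, its zero-point energy; no molecule is gained or lost here, so the correction reflects stiffer or softer vibrations, not more or fewer of them. For the 14,077 computed steps of whatever class in which one molecule becomes another, the largest with 26 non-hydrogen atoms, the corrections have their median at 0.0 kcal/mol; -0.9 kcal/mol to +1.8 kcal/mol holds four in five; so a step of no known class is estimated by its electronic reaction energy unchanged, with 1.8 kcal/mol as the margin. Counting this class alone, 90 steps give a median correction of +1.8 kcal/mol, four in five between +1.1 kcal/mol and +2.8 kcal/mol; this step lies inside that range. For a further step of the class: add 1.8 kcal/mol to its electronic reaction energy to obtain the one with zero-point energy; margin 1.0 kcal/mol, as far as that range reaches from the median; it is the correction's spread that the margin measures: how accurate the reaction energy is at this level is another matter. Here the rule by the count of molecules leaves -25.2 kcal/mol as it stands, and the calculation gives -22.6 kcal/mol: a gap of 2.6 kcal/mol, outside that rule's margin of 1.8 kcal/mol. The class's rule, worked likewise: -25.2 kcal/mol plus 1.8 kcal/mol gives -23.4 kcal/mol, 0.8 kcal/mol from the computed -22.6 kcal/mol, inside the class's margin of 1.0 kcal/mol; on this step the class's rule is the closer of the two.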